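The bonds to be made and broken are named by the atom labels of `O=[S:5]1(=O)[CH2:7][CH:1]=[CH:6][CH:4]=[C:10](c2cccnc2)[CH2:9]1>>O=[S:5]=O.c1cncc([C:10](/[CH:4]=[CH:6]\[CH:1]=[CH2:7])=[CH2:9])c1`. The step drawn here, read from left to right, is a cheletropic loss of sulfur dioxide from a 2,7-dihydrothiepine 1,1-dioxide to a hexa-1,3,5-triene whose middle double bond is cis along the chain. Two bonds break, C7-S5 and C9-S5, and both belong to S5, the sulfur of the sulfone group, which in the reactant carries two oxygen atoms and the ring carbons C7 and C9. No new bond joins two atoms that stand apart in the reactant. The reactant is a seven-membered ring of S5 and six carbons, which run in the order C7, C1, C6, C4, C10, C9. C7 and C9 are methylene carbons, each with two hydrogens. C1, C6 and C4 each bear one hydrogen. C10 bears none; its third partner is a pyridine ring, attached through the ring carbon meta to the nitrogen. Of the two carbons that lose sulfur, C9 is bonded to this substituted C10, and C7 is bonded to C1, which bears a hydrogen. C1-C6 drops to a single bond, and so does C4-C10. C7-C1, C6-C4 and C10-C9 each rise to a double bond. The products are sulfur dioxide, which is S5 with its two oxygens and no carbon partner, and an open chain with a methylene group at each end, C7 and C9, in which the pyridine ring stands on the inner carbon C10. A barrier is counted from the reactant at its lowest located minimum; the structures are the gas-phase ones throughout, and a solvent model is laid on them in single-point calculations; the level is B3LYP-D3(BJ)/def2-SVP throughout, and the kind of energy is electronic. This step's barrier stands at 21.2 kcal/mol in the gas phase and at 21.6 kcal/mol in a conductor-like polarizable continuum model of toluene; the shift with the change of medium is +0.4 kcal/mol. Looking at all 137 counted steps of this class, the same change of medium shifts the barrier by +0.6 kcal/mol in the median, and by +0.1 kcal/mol to +0.8 kcal/mol in eight of ten; this step belongs to those counted and lies within that span. With a further step of the class in view, to get the barrier in the conductor-like model of toluene, add 0.6 kcal/mol to the one in the gas phase, the margin being 0.5 kcal/mol, the farthest that the span runs from its median; the margin speaks of the shift alone and leaves open whether the continuum model is right; the margin of this class is larger than half of its median shift (0.5 kcal/mol against 0.6 kcal/mol): in eight of ten counted steps the barrier shifts the same way, by +0.1 kcal/mol at one end and +0.8 kcal/mol at the other. For the step at hand, 21.2 kcal/mol plus 0.6 kcal/mol gives 21.8 kcal/mol, while the conductor-like model of toluene gives 21.6 kcal/mol, so that 0.2 kcal/mol lies between the two, inside the margin; without the 0.6 kcal/mol of the rule the gap is 0.4 kcal/mol. On the same geometries the more reliable ωB97M-V/def2-TZVP gives this step a gas-phase barrier of 38.2 kcal/mol.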